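A hydroxyl group sits on one reacting carbon and a carboxylic acid group contains the other in `C[CH:5](O)CC(N)(N)[C:6](=O)[OH:7]>>C[C:5]1(O)CC(N)(N)[C:6]1=O.[OH2:7]`. A class here gathers steps in which the same bonds change; in this step a carbon-carbon bond forms, a hydrogen-oxygen bond forms, a carbon-hydrogen bond breaks and a carbon-oxygen bond breaks; its fellow members are steps that start from one molecule, from two public data sets, recomputed here. The sorting looks at the changing bonds and at which of them share an atom, at nothing beyond in the molecule; the members hold up to 10 non-hydrogen atoms.

What is the reactant? `C[CH:5](O)CC(N)(N)[C:6](=O)[OH:7]` is one open chain of five carbon atoms. At one end stands a methyl group, and next to it stands C5. Then come a methylene group and a carbon with two amino groups, and the other end is the acid carbon C6. Two carbon atoms therefore stand between C5 and C6 in the chain.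

What sits on the reacting atoms? C5 carries the methyl group, the hydroxyl group, the methylene group and the hydrogen H5. C6 carries the carbonyl oxygen, the acid oxygen O7 and the carbon with two amino groups. O7 is bonded to C6 and to its own hydrogen, and H5 is bonded to C5 alone.

Which bonds change? C5-H5 breaks and C6-O7 breaks. C5-C6 forms and O7-H5 forms. At the saddle point the reacting atoms C5, H5, O7 and C6 form a ring of four atoms.

What is new in the products? `C[C:5]1(O)CC(N)(N)[C:6]1=O` is a ketone whose ring holds four carbon atoms. The new C5-C6 bond closes that ring: C5 bears C6 where it bore H5, and C6 bears C5 where it bore O7. The other product, `[OH2:7]`, is water, with the former H5 on O7.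

One level throughout, B3LYP-D3(BJ)/def2-SVP, geometries and harmonic frequencies included; 298.15 K, an ideal gas at 1 atm; in this class one molecule passes through the saddle point; each barrier is taken from the minimum at the reactant end of the path. The Gibbs free energy of activation is the electronic barrier plus the changes in zero-point energy and thermal enthalpy, plus the entropy term, which is minus the temperature times the change in entropy. This step has an electronic barrier of 88.1 kcal/mol; in free energy it stands at 83.4 kcal/mol: a correction of -4.7 kcal/mol. 34 steps of the class are counted: their median correction is -4.8 kcal/mol, and four of five run from -6.7 kcal/mol to -3.3 kcal/mol; this step's correction lies inside that range. A margin of 1.9 kcal/mol around the electronic barrier less 4.8 kcal/mol took in at least four in five of these steps: keep it for a further step. Applied here the rule yields 83.3 kcal/mol, the calculation 83.4 kcal/mol; that leaves 0.1 kcal/mol, which is inside the margin.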